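Start with what the forecaster could see, and what it could not. It had the structures, the bonds that change and what was asked, and no number of the calculation reached it. You get the same view: `COC(=O)[C@@H]1C[C@H](Nc2nc(-c3ccccc3O)nc3ccccc23)C[N@@H+:2]1[C@:7](Oc1ccccc1)(OC(C)(C)C)[O-:8].c1c[c:3]([nH:1]cc1)=[O:9]>>C1[N:2]([C@H](C(=O)OC)C[C@@H]1Nc1nc(-c2ccccc2O)nc2c1cccc2)[C@@:7]([OH:8])(OC(C)(C)C)Oc1ccccc1.c1cc[c:3]([n:1]c1)[OH:9]`.

The drawing shows a proton relay through 2-pyridone that turns a zwitterionic tetrahedral adduct into the neutral one.

What can you read off this drawing? The substrate has a positive charge on N2, which carries H2, and a negative charge on O8. Both N2 and O8 are bonded to C7, and C7 also bears a phenoxy group and a tert-butoxy group. The pyridone carries H1 on N1, and C3 is double-bonded to O9. Which bonds must change? O8-H1 and H2-O9 form, while N2-H2 and N1-H1 break. On the right of the arrow, N2 carries no charge and O8 bears the former H1, and the second product has the former H2 on O9.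

What would you conclude from structures alone? The forecaster reasoned that the charge-separated substrate should be very high in energy. It reasoned that the pyridone should bridge the two charged sites, with N1-H1 donating to O8 and O9 accepting H2. It expected the neutralising of the charges to release much energy, which should make the step strongly downhill and the transition state early. The cost of changing the pyridone into its other tautomer was thought to be minor against that gain. From this the forecaster inferred its figure for the barrier.

And the bonds to hydrogen? The forecaster argued that O8 should be the strongest base present and the pyridone fairly acidic, so H1 should move first. The forecaster pictured H1 sitting close to O8 at the transition state. H2 was thought to move only once the pyridone had lost H1, since O9 should gain basicity only then. The forecaster expected N2-H2 to be clearly stretched at the transition state.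

Now turn to the calculation. The energies and structures are those of OrbMol v2 (a neural network potential). For all that comes next, barriers count from the minimum on the reactant side, as gas-phase electronic energy, except where stated; at the reactant end the molecules form a single complex.

How high is the climb? The calculation shows a 5.7 kcal/mol barrier. The blind guess of 3.0 kcal/mol for the barrier was 2.7 kcal/mol too low. For the step as a whole, you get a -3.8 kcal/mol reaction energy, between the two end minima, the products lying together as one complex. The barrier belongs to a single starting conformer.

Take the bond that forms at O8. The computed saddle point shows O8-H1 of length 1.16 Å at the transition state, and next to it stands O8-H1 measuring 0.99 Å at the path's product end. The blind guess of 1.07 Å for O8-H1 in the transition state proved 0.09 Å too short.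

What about the pyridone's side? In the reactant you find N1-H1 at 1.04 Å at the reactant end of the path, and the transition state has N1-H1 at 1.34 Å in the transition structure. The bond that forms at O9 shows H2-O9 of length 1.39 Å in the transition structure, beside H2-O9 of length 0.99 Å in the path's last minimum. H2-O9 at the saddle, 1.39 Å, is longer than O8-H1, 1.16 Å.

You can also ask for bond orders. Wiberg bond orders are those of GFN2-xTB. The saddle point has O8-H1 with a bond order of 0.50 at the transition state, H2-O9 with a bond order of 0.27 and N1-H1 with a bond order of 0.37. Two carbon-oxygen bonds come in as well, with C7-O8 with a bond order of 1.13 and O9-C3 with a bond order of 1.35.

That leaves the bond that breaks at N2. In the reactant you find an N2-H2 separation of 1.05 Å at the path's reactant end. The transition state has N2-H2 with a bond order of 0.61 at the saddle and N2-H2 measuring 1.15 Å at the saddle point. The guess of 1.22 Å for N2-H2 was 0.07 Å too long. The potential mimics ωB97M-V/def2-TZVPD. A correction fitted to DFT on steps of this kind lowered the energy of the saddle point by three tenths of a kcal/mol.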